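The groups at the reacting atoms can be read off the drawn reaction, `[CH2:2]=[S+:4][O-:1].C/[CH:8]=[CH:5]\c1cccc(C#N)c1>>C[C@@H:8]1[O:1][S:4][CH2:2][C@@H:5]1c1cccc(C#N)c1`. The step drawn here, read from left to right, is a 1,3-dipolar cycloaddition of a sulfine (a thiocarbonyl oxide) to an alkene. The sulfine `[CH2:2]=[S+:4][O-:1]` has a methylene end: C2 bears two hydrogens and is double-bonded to S4. S4 carries the positive formal charge, and O1, single-bonded to S4, carries the negative one. The alkene `C/[CH:8]=[CH:5]\c1cccc(C#N)c1` has a methyl group on C8 and an aryl ring on C5, and each of these two carbons also bears one hydrogen. The methyl group and the aryl ring stand cis across the C5-C8 double bond, and the ring has a cyano group meta to its link with C5. Two bonds form: C2-C5 joins the methylene end to the aryl-bearing carbon, and O1-C8 joins the oxygen to the methyl-bearing carbon. C2-S4 drops to a single bond, and C5-C8 drops to a single bond. The new five-membered ring has sulfur and oxygen as neighbours, carries no formal charges, and has stereocentres at C5, with the aryl ring, and at C8, with the methyl group. One level throughout, B3LYP-D3(BJ)/def2-SVP, gas phase, geometries and harmonic frequencies included; in this class two molecules meet at the saddle point; each barrier is taken from the separated molecules. No vibration is ever at rest; what all of them keep at absolute zero is the zero-point energy, and its change enters the barrier. +1.5 kcal/mol: that is the correction of this step, whose barrier is 8.5 kcal/mol in electronic energy and 10.0 kcal/mol with zero-point energy. 491 of this class's steps give a median correction of +1.5 kcal/mol; their middle four fifths span +1.3 kcal/mol to +1.8 kcal/mol; the step told here lies inside that range. With 1.5 kcal/mol added, the electronic barrier met the barrier with zero-point energy within 0.3 kcal/mol in at least four of five counted steps; the same serves for a further step of the class. On this step the rule predicts 10.0 kcal/mol, the calculation finds 10.0 kcal/mol, 0.0 kcal/mol away, inside the margin.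

How often such an estimate holds was counted on some computed cases of the class; for further cases it may hold less often.

Oxidised sulfur needs a larger basis than def2-SVP. With the geometries unchanged, a better level, ωB97M-V/def2-TZVP, gives this step an electronic barrier of 19.7 kcal/mol.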